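`C[C:1]1=[C:7](F)[C:10](=[O:3])[C:2](=[O:9])[O:4]1`

A: Read the ring as drawn. C1 carries a methyl group and O4, C7 carries the fluorine, and C10 and C2 are neighbouring carbonyl carbons bearing O3 and O9. O4 links C2 to C1 and completes a five-membered ring.

B: And the step itself?

A: As drawn, it is `C[C:1]1=[C:7](F)[C:10](=[O:3])[C:2](=[O:9])[O:4]1>>C[C:1]([C:7](F)=[C:10]=[O:3])=[O:4].[C-:2]#[O+:9]`.

A: As drawn, from left to right, this step is a loss of carbon monoxide from a furan-2,3-dione to an alpha-oxoketene.

B: Which bonds change, going by the drawings?

A: O4-C2 breaks and C2-C10 breaks, so C2 leaves with O9 as carbon monoxide. O4-C1 rises to a double bond, C10-C7 rises to a double bond, C2-O9 rises to a triple bond, and C7-C1 drops to a single bond.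

B: Where do the geometries come from?

A: The saddle point and the minima on both sides were optimised at B3LYP-D3(BJ)/def2-SVP. Every other level is a single point on those geometries.

B: That leaves two questions. How high is the barrier, and how far does the number differ from level to level?

A: What follows is electronic energy at B3LYP-D3(BJ)/def2-SVP in the gas phase wherever nothing else is named, with each barrier counted from the reactant at its lowest located minimum. The calculation finds a barrier in electronic energy above the reactant at its lowest located minimum at B3LYP-D3(BJ)/def2-SVP in the gas phase that comes to 31.5 kcal/mol.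

B: Begin with the levels that share a name with that one.

A: One single point brings a barrier in electronic energy above the reactant at its lowest located minimum at B3LYP/def2-SVP//B3LYP-D3(BJ)/def2-SVP in the gas phase that comes to 31.9 kcal/mol. Changing the basis set alone gives a barrier in electronic energy above the reactant at its lowest located minimum at B3LYP-D3(BJ)/6-31G(d)//B3LYP-D3(BJ)/def2-SVP in the gas phase that comes to 30.0 kcal/mol.

B: And the two remaining functionals, each with its own level name?

A: Next stands a barrier in electronic energy above the reactant at its lowest located minimum at M06-2X/def2-TZVP//B3LYP-D3(BJ)/def2-SVP in the gas phase that comes to 31.9 kcal/mol. Then comes a barrier in electronic energy above the reactant at its lowest located minimum at PBE0-D3(BJ)/def2-SVP//B3LYP-D3(BJ)/def2-SVP in the gas phase that comes to 39.4 kcal/mol.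

B: Now the reaction energies, in the same order.

A: The calculation starts from a reaction energy of 28.6 kcal/mol in electronic energy between the separate, relaxed molecules of the two sides at B3LYP-D3(BJ)/def2-SVP in the gas phase. Next stands a reaction energy of 25.7 kcal/mol in electronic energy between the separate, relaxed molecules of the two sides at B3LYP/def2-SVP//B3LYP-D3(BJ)/def2-SVP in the gas phase. Then comes a reaction energy of 28.4 kcal/mol in electronic energy between the separate, relaxed molecules of the two sides at B3LYP-D3(BJ)/6-31G(d)//B3LYP-D3(BJ)/def2-SVP in the gas phase. The fourth entry is a reaction energy of 22.3 kcal/mol in electronic energy between the separate, relaxed molecules of the two sides at M06-2X/def2-TZVP//B3LYP-D3(BJ)/def2-SVP in the gas phase. The fifth is a reaction energy of 37.2 kcal/mol in electronic energy between the separate, relaxed molecules of the two sides at PBE0-D3(BJ)/def2-SVP//B3LYP-D3(BJ)/def2-SVP in the gas phase.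

B: Back to the barrier. Which way does each level shift it, set against the level of the geometries?

A: Going from B3LYP-D3(BJ)/def2-SVP to B3LYP/def2-SVP//B3LYP-D3(BJ)/def2-SVP, in electronic energy in the gas phase, moves the barrier, counted from the reactant at its lowest located minimum, by 0.3 kcal/mol, which counts as about the same.

B: And the change of basis set?

A: Going from B3LYP-D3(BJ)/def2-SVP to B3LYP-D3(BJ)/6-31G(d)//B3LYP-D3(BJ)/def2-SVP, in electronic energy in the gas phase, lowers the barrier, counted from the reactant at its lowest located minimum, by 1.5 kcal/mol.

B: The last two?

A: Going from B3LYP-D3(BJ)/def2-SVP to M06-2X/def2-TZVP//B3LYP-D3(BJ)/def2-SVP, in electronic energy in the gas phase, moves the barrier, counted from the reactant at its lowest located minimum, by 0.4 kcal/mol, which counts as about the same. Finally, going from B3LYP-D3(BJ)/def2-SVP to PBE0-D3(BJ)/def2-SVP//B3LYP-D3(BJ)/def2-SVP, in electronic energy in the gas phase, raises the barrier, counted from the reactant at its lowest located minimum, by 7.9 kcal/mol.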